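How high is the barrier of this step, and what does that number count from?

Let us begin with the drawing: `C[C@:9]12[N:10]=[N:1][C@H:5]([N:3]=[N:4]1)[C:7](C)=[C:6]2CO>>C[c:9]1[n:10][n:1][cH:5][c:7](C)[c:6]1CO.[N:3]#[N:4]`. C9 carries a methyl group and C5 a hydrogen. Beside them, C6 bears the hydroxymethyl group and C7 a methyl group. Three two-atom bridges join C9 and C5: N10-N1, N3-N4 and C7-C6. Two bonds break, C9-N4 and N3-C5. N3 and N4 leave as `N#N`, and the other ring atoms stay behind in `Cc1cnnc(C)c1CO`.

As drawn, from left to right, this step is a retro-Diels-Alder loss of dinitrogen from the bicyclic adduct of an azine and an alkyne.

From these structures one would expect an easy step. The forecaster reasoned that the triple bond of dinitrogen would repay the two breaking bonds. The forecaster argued that the ring left behind would gain by flattening, and that releasing the cage would help as well. The forecaster expected both bonds to stretch together at an early saddle point. Those same gains should leave the products deep below the reactant, so the forecaster expected a strongly negative reaction energy.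

Now we need a convention for the count. Barriers are counted from the reactant at its lowest located minimum; unless something else is named they are given in electronic energy, in the gas phase, at ωB97M-V/def2-TZVP//B3LYP-D3(BJ)/def2-SVP. For this step the calculation finds a barrier of 3.9 kcal/mol in electronic energy above the reactant at its lowest located minimum at ωB97M-V/def2-TZVP//B3LYP-D3(BJ)/def2-SVP in the gas phase. The blind forecast of 10.0 kcal/mol for the barrier in electronic energy above the reactant at its lowest located minimum at ωB97M-V/def2-TZVP//B3LYP-D3(BJ)/def2-SVP in the gas phase came out 6.1 kcal/mol too high.

You asked about the starting point, and one saddle point can be counted from two places. The path itself begins at a minimum of its own, and from there the climb comes to a barrier of 2.1 kcal/mol in electronic energy above the minimum at the reactant end of the path at ωB97M-V/def2-TZVP//B3LYP-D3(BJ)/def2-SVP in the gas phase.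

Next, keep the geometries and change the method. The barrier in electronic energy above the reactant at its lowest located minimum in the gas phase, always with the saddle point and the minima on both sides as optimised at B3LYP-D3(BJ)/def2-SVP, comes to 3.1 kcal/mol at B3LYP-D3(BJ)/def2-SVP, 2.6 kcal/mol at B3LYP-D3(BJ)/def2-TZVP, 3.4 kcal/mol at M06-2X/6-311+G(d,p), 4.5 kcal/mol at PBE0-D3(BJ)/def2-SVP and 3.9 kcal/mol at ωB97M-V/def2-TZVP. Each of these can be set against the method that made the geometries. In electronic energy in the gas phase, the change from B3LYP-D3(BJ)/def2-SVP to B3LYP-D3(BJ)/def2-TZVP//B3LYP-D3(BJ)/def2-SVP moves the barrier, counted from the reactant at its lowest located minimum, by 0.5 kcal/mol, which counts as about the same. In electronic energy in the gas phase, the change from B3LYP-D3(BJ)/def2-SVP to M06-2X/6-311+G(d,p)//B3LYP-D3(BJ)/def2-SVP moves the barrier, counted from the reactant at its lowest located minimum, by 0.3 kcal/mol, which counts as about the same. In electronic energy in the gas phase, the change from B3LYP-D3(BJ)/def2-SVP to PBE0-D3(BJ)/def2-SVP//B3LYP-D3(BJ)/def2-SVP raises the barrier, counted from the reactant at its lowest located minimum, by 1.4 kcal/mol.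

The continuum models come last, one solvent at a time. Going from the gas phase to a conductor-like polarizable continuum model of toluene at B3LYP-D3(BJ)/def2-SVP, in electronic energy, moves the barrier, counted from the reactant at its lowest located minimum, by 0.2 kcal/mol, which counts as about the same, and going from the gas phase to the SMD (solvation model based on density) continuum model of toluene at B3LYP-D3(BJ)/def2-SVP, in electronic energy, moves the barrier, counted from the reactant at its lowest located minimum, by 0.1 kcal/mol, which counts as about the same. For the other solvent, going from the gas phase to a conductor-like polarizable continuum model of acetonitrile at B3LYP-D3(BJ)/def2-SVP, in electronic energy, moves the barrier, counted from the reactant at its lowest located minimum, by 0.4 kcal/mol, which counts as about the same, and going from the gas phase to the SMD (solvation model based on density) continuum model of acetonitrile at B3LYP-D3(BJ)/def2-SVP, in electronic energy, moves the barrier, counted from the reactant at its lowest located minimum, by 0.4 kcal/mol, which counts as about the same.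

That leaves the question of where the step leads. The path ends with a reaction energy in electronic energy between the minima at the two ends of the path at ωB97M-V/def2-TZVP//B3LYP-D3(BJ)/def2-SVP in the gas phase that comes to -64.3 kcal/mol. It also has a reaction energy in electronic energy between the minima at the two ends of the path at B3LYP-D3(BJ)/def2-SVP in the gas phase that comes to -63.4 kcal/mol. The step shows a reaction energy in electronic energy between the separate, relaxed molecules of the two sides at ωB97M-V/def2-TZVP//B3LYP-D3(BJ)/def2-SVP in the gas phase that comes to -59.7 kcal/mol. The blind forecast of -65.0 kcal/mol for the reaction energy in electronic energy between the separate, relaxed molecules of the two sides at ωB97M-V/def2-TZVP//B3LYP-D3(BJ)/def2-SVP in the gas phase came out 5.3 kcal/mol too low.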